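`CN(C)C(=O)[C@@H:9](C)[CH2:2][O:7][C:3](C)=[O:1]>>C[C:3]([OH:1])=[O:7].CN(C)C(=O)[C:9](C)=[CH2:2]`

`COC[C@H:9](C)[CH2:2][O:7][C:3](C)=[O:1]>>COC[C:9](C)=[CH2:2].C[C:3](=[O:7])[OH:1]`

The pair shown is made of two reactions of a single class: from left to right as drawn, an ester pyrolysis (syn elimination of an acid from a carboxylic or carbonic ester) each time.

The single change between the two structures is the group on C9: a dimethylcarbamoyl group in the dimethylcarbamoyl member, a methoxymethyl group in the methoxymethyl member. On the left-hand side each member is one molecule, an acetate ester: the acetyl carbon C3 carries the carbonyl oxygen O1 and the ester oxygen O7, O7 is bonded to the methylene carbon C2, and C2 is bonded to C9, which carries H9, a methyl group and the varied group. On the right-hand side each member has two molecules: acetic acid and an alkene. The alkene of the dimethylcarbamoyl member is an amide, that of the methoxymethyl member an ether. The bond changes are the same in both members. H9-O1 is the new bond; H9-C9 and C2-O7 are lost. C9-C2 rises to a double bond, O7-C3 rises to a double bond, and C3-O1 drops to a single bond. The changed group stands directly on C9, an atom whose bonds change, on both sides: on the left C9 is the carbon bearing H9, and on the right it is one end of the new double bond to C2.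

Only the level changes; the reaction energies stay electronic and in the gas phase; one definition serves both members: right-hand side less left-hand side, taken between the separate, relaxed molecules of the two sides; which member has the lower, that is the more negative, reaction energy is said only for differences above 1.0 kcal/mol; the four numbers rest on the structures optimised at B3LYP-D3(BJ)/def2-SVP.

The dimethylcarbamoyl member has a reaction energy of 21.2 kcal/mol at B3LYP-D3(BJ)/def2-SVP, the methoxymethyl member one of 19.9 kcal/mol, so that the methoxymethyl member lies 1.3 kcal/mol lower.

At ωB97M-V/def2-TZVP, 18.5 kcal/mol is computed as the reaction energy of the dimethylcarbamoyl member, 16.7 kcal/mol as that of the methoxymethyl member; the methoxymethyl member's reaction energy is the lower of the two, by 1.8 kcal/mol.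

The methoxymethyl member's reaction energy less the dimethylcarbamoyl member's equals the energy of an exchange on paper, in which the methoxymethyl member's reaction runs forwards and the dimethylcarbamoyl member's backwards.

Putting ωB97M-V/def2-TZVP in place of B3LYP-D3(BJ)/def2-SVP shifts the dimethylcarbamoyl member's reaction energy by -2.7 kcal/mol and the methoxymethyl member's by -3.2 kcal/mol: the difference goes from -1.3 kcal/mol to -1.8 kcal/mol, a change of 0.5 kcal/mol.

In this class, where 153 pairs of 163 reactions are counted, one reaction energy shifts by 1.4 kcal/mol and a pair's difference by 0.6 kcal/mol (median sizes); in eight pairs out of ten the difference changes by 1.7 kcal/mol at most; a lower member can be named at B3LYP-D3(BJ)/def2-SVP in 86 pairs: at ωB97M-V/def2-TZVP the same member is lower in 67, the other in none, and the call is too close in 19; that count includes this pair.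

Given a further pair from this class, no correction is applied: the difference at B3LYP-D3(BJ)/def2-SVP is taken over at ωB97M-V/def2-TZVP, and eight times out of ten that misses by 1.7 kcal/mol or less; of the 86 ranked pairs the ranking survives in 67; the 0.6 kcal/mol of a difference compares with 1.4 kcal/mol for a reaction energy on its own: at least double; the counts compare one setting with the other and give no verdict on either level.

In this pair the difference changes by 0.5 kcal/mol, within the rule's 1.7 kcal/mol; and the methoxymethyl member keeps the lower reaction energy from B3LYP-D3(BJ)/def2-SVP to ωB97M-V/def2-TZVP.

How often such an estimate holds was counted on some computed cases of the class; for further cases it may hold less often.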